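The ring of `C[C:7]1(C)[CH2:3][C:5](=O)[N:9]1c1ccccc1F` has four atoms, and each carries something different. C7 bears two methyl groups and is bonded to N9 and C3; C3 is a methylene group between C7 and C5; C5 is a carbonyl carbon; and N9, the ring nitrogen, bears a phenyl ring with a fluorine on the carbon next to the point of attachment. The step as drawn runs `C[C:7]1(C)[CH2:3][C:5](=O)[N:9]1c1ccccc1F>>C[C:7](C)=[CH2:3].O=[C:5]=[N:9]c1ccccc1F`. As drawn, from left to right, this step is a [2+2] cycloreversion of a beta-lactam to an alkene and an isocyanate. Read from the two sides, the ring bonds C3-C5 and C7-N9 break, and these two bonds share no atom. Of the two ring bonds that remain, C3-C7 rises to a double bond and N9-C5 rises to a double bond. C3 and C7 therefore belong to the alkene, with both methyl groups still on C7, while N9 and C5 belong to the isocyanate, with the aryl group still on N9 and the oxygen still on C5.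

The saddle point and the minima on both sides were optimised at B3LYP-D3(BJ)/def2-SVP in the gas phase, and every other level here is a single point on those structures. How high does the saddle point lie above the reactant? How far apart in energy are the two sides? And how much of each number belongs to the level at which it is taken? Unless the sentence names something else, read every energy as electronic energy at B3LYP-D3(BJ)/def2-SVP in the gas phase and every barrier as measured from the reactant at its lowest located minimum. On the optimised structures themselves, the calculation finds a barrier that comes to 46.1 kcal/mol above the reactant at its lowest located minimum, in electronic energy at B3LYP-D3(BJ)/def2-SVP in the gas phase. Beside this barrier stands a 19.7 kcal/mol reaction energy between the separate, relaxed molecules of the two sides, in electronic energy at B3LYP-D3(BJ)/def2-SVP in the gas phase.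

The first single point to take is B3LYP/def2-SVP, which has the same basis set. It yields a barrier that comes to 45.0 kcal/mol above the reactant at its lowest located minimum, in electronic energy at B3LYP/def2-SVP//B3LYP-D3(BJ)/def2-SVP in the gas phase. Its companion is an 11.8 kcal/mol reaction energy between the separate, relaxed molecules of the two sides, in electronic energy at B3LYP/def2-SVP//B3LYP-D3(BJ)/def2-SVP in the gas phase. Going from B3LYP-D3(BJ)/def2-SVP to B3LYP/def2-SVP//B3LYP-D3(BJ)/def2-SVP, in electronic energy in the gas phase, lowers the barrier, counted from the reactant at its lowest located minimum, by 1.1 kcal/mol. Another functional on that basis set is PBE0-D3(BJ)/def2-SVP. For the same saddle point, the computed value is a barrier that comes to 52.1 kcal/mol above the reactant at its lowest located minimum, in electronic energy at PBE0-D3(BJ)/def2-SVP//B3LYP-D3(BJ)/def2-SVP in the gas phase. With it comes a 27.8 kcal/mol reaction energy between the separate, relaxed molecules of the two sides, in electronic energy at PBE0-D3(BJ)/def2-SVP//B3LYP-D3(BJ)/def2-SVP in the gas phase. Going from B3LYP-D3(BJ)/def2-SVP to PBE0-D3(BJ)/def2-SVP//B3LYP-D3(BJ)/def2-SVP, in electronic energy in the gas phase, raises the barrier, counted from the reactant at its lowest located minimum, by 6.0 kcal/mol. The remaining single point, with another functional and another basis set, yields a barrier that comes to 47.5 kcal/mol above the reactant at its lowest located minimum, in electronic energy at M06-2X/def2-TZVP//B3LYP-D3(BJ)/def2-SVP in the gas phase. Beside it stands a 15.9 kcal/mol reaction energy between the separate, relaxed molecules of the two sides, in electronic energy at M06-2X/def2-TZVP//B3LYP-D3(BJ)/def2-SVP in the gas phase. Going from B3LYP-D3(BJ)/def2-SVP to M06-2X/def2-TZVP//B3LYP-D3(BJ)/def2-SVP, in electronic energy in the gas phase, raises the barrier, counted from the reactant at its lowest located minimum, by 1.4 kcal/mol.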